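Drawn as `c1(O)[c:5]c(c(Cl)cc1)N(C[CH:3]=[CH2:8])C(c1ncc(nc1)C(C)(C)C)=O>>CC(C)(c1cnc(cn1)C(=O)N1c2c(Cl)ccc(O)[c:5]2[C@H:3]([CH2:8])C1)C`, the step has its radical carbon, C5, on the arene, between the carbon bearing the hydroxyl group and the carbon bearing the amide nitrogen. The chlorine sits on the other carbon next to that nitrogen-bearing carbon. C3 is the internal alkene carbon of the allyl group on nitrogen, and C8 is its terminal methylene. The bond C3-C5 forms, and C8-C3 turns into a single bond, which leaves the radical on C8. The drawing shows an attack of an aryl radical on an allyl group that closes a five-membered ring.

From the structures one would expect a very reactive aryl radical, its unpaired electron in an in-plane orbital of high s character. The forecaster reasoned that the transition state should be early, with a long forming bond that the short tether would slightly compress. The forecaster argued that the tether must rotate to bring C3 into the ring plane, and it expected an entropy cost from freezing those rotations. The forecaster judged that the free energy barrier should combine an intrinsic enthalpic term with this entropic penalty.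

The computed saddle point shows a C3-C5 length of 2.30 Å at the saddle. The forecast of 2.32 Å for C3-C5 ended up 0.02 Å too long. On the alkene side, the calculation yields a C8-C3 distance of 1.32 Å in the path's first minimum and C8-C3 at 1.35 Å in the transition structure. Next come C8-C3 at 1.48 Å at the path's end and C3-C5 at 1.52 Å at the path's product end.

How high is the climb, and where does the step lie overall? For the energies, the scale is gas-phase free energy (298 K and 1 atm, Grimme's treatment of low modes), from the starting minimum. Both energies and geometries were produced by the neural network potential OrbMol v2. The step shows a barrier of 3.3 kcal/mol. The blind forecast of 7.0 kcal/mol for the barrier was 3.7 kcal/mol too high. Its balance is a reaction energy of -33.0 kcal/mol, from start to end of the path. The path started from one initial conformer. The potential mimics ωB97M-V/def2-TZVPD.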